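Two new bonds have to be made in `Clc1ccc([C:2]([CH:9]=[C:1]=[O:10])=[O:3])cc1.C[C:8]#[CH:5]>>C[c:8]1[c:1](=[O:10])[cH:9][c:2](-c2ccc(Cl)cc2)[o:3][cH:5]1`: O3-C5 and C1-C8. The step drawn here, read from left to right, is a [4+2] cycloaddition of an alpha-oxoketene with an alkyne to a 4H-pyran-4-one. The oxoketene, `Clc1ccc([C:2]([CH:9]=[C:1]=[O:10])=[O:3])cc1`, contributes a chain of four atoms that runs from the carbonyl oxygen O3 through C2 and C9 to the ketene carbon C1. At C2 stands a phenyl ring with a chlorine atom para to the point of attachment; C9 carries one hydrogen, and C1 carries O10. The alkyne, `C[C:8]#[CH:5]`, contributes its two triple-bonded carbons: C5 is the terminal end with one hydrogen, and C8 is the internal end with the methyl group. The product, `C[c:8]1[c:1](=[O:10])[cH:9][c:2](-c2ccc(Cl)cc2)[o:3][cH:5]1`, is one molecule with a new six-membered ring that holds one oxygen atom. In that ring, O3 is joined to the terminal alkyne carbon C5, and the ketene carbon C1 is joined to the methyl-bearing carbon C8. No pair of atoms is separated in this step. Instead, the drawn multiple bonds shift: O3-C2 drops to a single bond, C2-C9 rises to a double bond, C9-C1 drops to a single bond, and the C5-C8 triple bond becomes a double bond. The methyl group on C8 and the carbonyl oxygen O10 on C1 stand on neighbouring ring atoms, and the chlorophenyl group on C2 stands next to O3. Everything here is at B3LYP-D3(BJ)/def2-SVP in the gas phase, the geometries and harmonic frequencies too; throughout this class two molecules become one; each reaction energy is the difference between the separate, relaxed molecules of the two sides: what the product side has, less what the reactant side has; 298.15 K, every species an ideal gas at 1 atm. In electronic energy the reaction energy is -62.5 kcal/mol, in free energy -44.0 kcal/mol: this step's correction comes to +18.5 kcal/mol. +14.3 kcal/mol is the entropy term by itself: two freely moving molecules have become one, which trades translation and rotation for vibration; zero-point energy and thermal enthalpy make up the other +4.2 kcal/mol of the correction. Over all 22,021 computed steps in which two molecules become one, whatever their class, none larger than 28 non-hydrogen atoms, the correction has a median of +18.1 kcal/mol, and four in five lie between +16.1 kcal/mol and +19.7 kcal/mol; a step of an unknown class can go by this: add 18.1 kcal/mol to its electronic reaction energy, give or take 2.0 kcal/mol. That count is mostly of cycloadditions, though, and a whole class of any kind can lie outside its margin, often at about 15 kcal/mol. Set apart as this class, 277 counted steps show a median correction of +18.8 kcal/mol, with +17.5 kcal/mol to +20.1 kcal/mol for four in five; this step's own correction lies inside that range. The class's rule gives a further step's reaction energy in free energy as its electronic reaction energy plus 18.8 kcal/mol, give or take 1.3 kcal/mol (how far that range reaches from its median); the two margins come from how far the corrections scatter; the error of the level itself is in neither. On this step the coarser rule gives -44.4 kcal/mol against -44.0 kcal/mol computed: 0.4 kcal/mol apart, inside the coarser rule's margin of 2.0 kcal/mol. By the class's median, -62.5 kcal/mol plus 18.8 kcal/mol, the estimate for this step is -43.7 kcal/mol: a gap of 0.3 kcal/mol to the computed -44.0 kcal/mol, inside the class's margin of 1.3 kcal/mol; the nearer estimate is the class's. B3LYP-D3(BJ)/def2-SVP puts this step's electronic reaction energy too low: on the same geometries ωB97M-V/def2-TZVP gives -55.3 kcal/mol.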